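`C=C[C:7]#[N+:3][O-:5].C[C:1](C)=[CH:8]C=O`

Two bonds have to be made: C7-C1 forms and O5-C8 forms. The partners are `C=C[C:7]#[N+:3][O-:5]` and `C[C:1](C)=[CH:8]C=O`. In the first, C7 carries a vinyl group and is drawn with a triple bond to N3, which bears a positive formal charge, while O5 bears the negative one. In the second, C1 carries two methyl groups and C8 carries the aldehyde group.

What becomes of the bonds that are already there? As drawn in the product `C=C[C:7]1=[N:3][O:5][C@@H:8](C=O)[C:1]1(C)C`, C7-N3 is a double bond where a triple bond stood, and C1-C8 drops to a single bond. C7 is joined to C1 and O5 to C8, so a ring closes, and the aldehyde group ends up on the carbon next to the ring oxygen.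

What does the saddle point look like? In the optimised structure the reacting atoms C7, N3, O5, C8 and C1 form a ring of five atoms, and the aldehyde carbonyl group is s-cis to the reacting C1-C8 double bond. This saddle point and the minima on both sides of it were optimised at B3LYP-D3(BJ)/def2-SVP in the gas phase. All other levels are single points on those geometries.

How high is the barrier at the geometry's own level? A convention comes before any energy: what follows is electronic energy at B3LYP-D3(BJ)/def2-SVP in the gas phase wherever nothing else is named, with each barrier counted from the separated molecules. The calculation finds a barrier of 11.7 kcal/mol in electronic energy above the separated molecules at B3LYP-D3(BJ)/def2-SVP in the gas phase.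

What do the other levels give for the same step? One of them yields a barrier of 17.1 kcal/mol in electronic energy above the separated molecules at M06-2X/6-311+G(d,p)//B3LYP-D3(BJ)/def2-SVP in the gas phase. Next stands a barrier of 16.9 kcal/mol in electronic energy above the separated molecules at ωB97X-D/6-311+G(d,p)//B3LYP-D3(BJ)/def2-SVP in the gas phase. The remaining single points come out as a barrier of 15.6 kcal/mol in electronic energy above the separated molecules at ωB97X-D/def2-SVP//B3LYP-D3(BJ)/def2-SVP in the gas phase.

How does the energy of the product stand against that of the two reactants? At the geometry's own level the step has a reaction energy of -34.4 kcal/mol in electronic energy between the separate, relaxed molecules of the two sides at B3LYP-D3(BJ)/def2-SVP in the gas phase. In the order of levels used above, the single points return a reaction energy of -43.2 kcal/mol in electronic energy between the separate, relaxed molecules of the two sides at M06-2X/6-311+G(d,p)//B3LYP-D3(BJ)/def2-SVP in the gas phase. Then comes a reaction energy of -40.7 kcal/mol in electronic energy between the separate, relaxed molecules of the two sides at ωB97X-D/6-311+G(d,p)//B3LYP-D3(BJ)/def2-SVP in the gas phase. The list of reaction energies closes with a reaction energy of -41.9 kcal/mol in electronic energy between the separate, relaxed molecules of the two sides at ωB97X-D/def2-SVP//B3LYP-D3(BJ)/def2-SVP in the gas phase.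

By how much does each barrier differ from the one at the geometry's own level, and in which direction? Going from B3LYP-D3(BJ)/def2-SVP to M06-2X/6-311+G(d,p)//B3LYP-D3(BJ)/def2-SVP, in electronic energy in the gas phase, raises the barrier, counted from the separated molecules, by 5.5 kcal/mol. Going from B3LYP-D3(BJ)/def2-SVP to ωB97X-D/6-311+G(d,p)//B3LYP-D3(BJ)/def2-SVP, in electronic energy in the gas phase, raises the barrier, counted from the separated molecules, by 5.2 kcal/mol. Going from B3LYP-D3(BJ)/def2-SVP to ωB97X-D/def2-SVP//B3LYP-D3(BJ)/def2-SVP, in electronic energy in the gas phase, raises the barrier, counted from the separated molecules, by 3.9 kcal/mol.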